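In `COC[C:5](=[O:9])[C@H:3](C)[Si:7](C)(C)C>>COC/[C:5]([O:9][Si:7](C)(C)C)=[CH:3]/C`, which bonds change, what stands at each reacting atom, and what is the barrier of the step?

The bond to be made is Si7-O9, and the bond to be broken is Si7-C3. The step drawn here, read from left to right, is a 1,3-shift of a silyl group from carbon to oxygen.

The reactant is a ketone with an open chain of four carbons, and the equation takes this one molecule to one molecule, with no other partner drawn. Its carbonyl carbon C5 carries the double bond to O9 and has two carbon neighbours: C3 and the methylene carbon of a methoxymethyl group. C3, the carbon next to the carbonyl, bears four different groups: a hydrogen, a methyl group, the silicon atom Si7 and C5. It is a stereocentre, drawn with one defined configuration. Si7 bears three methyl groups besides C3, and these stay on it through the step. O9 is bonded to C5 alone in the reactant.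

Two further bonds change their order. C3-C5 rises to a double bond. C5-O9 drops to a single bond.

The product is an isomer of the reactant, a silyl enol ether, and what is new in it is the Si7-O9 bond and the double bond C3-C5. O9 now bears C5 and Si7. C3 bears a hydrogen and a methyl group and is no longer a stereocentre, while C5 keeps its methoxymethyl group. The double bond is drawn with one defined geometry, the methyl group on C3 trans to the methoxymethyl group on C5.

Electronic energies in the gas phase, barriers from the reactant at its lowest located minimum; both levels on geometries from B3LYP-D3(BJ)/def2-SVP. This step's barrier reads 38.4 kcal/mol at B3LYP-D3(BJ)/def2-SVP and 36.5 kcal/mol at B3LYP-D3(BJ)/def2-TZVP, a move by -1.9 kcal/mol. For that change the class's median is -1.6 kcal/mol over 118 steps computed alike; eight of ten lie between -2.1 kcal/mol and -1.2 kcal/mol; this step lies inside that span. In eight of ten or more of these steps the class's median, added to the barrier at B3LYP-D3(BJ)/def2-SVP, gave the barrier at B3LYP-D3(BJ)/def2-TZVP to within 0.5 kcal/mol: on a next step of the class computed alike allow for that much. This step's own sum, 36.8 kcal/mol, misses its barrier at B3LYP-D3(BJ)/def2-TZVP by 0.3 kcal/mol: within the allowance; without the median added the miss is 1.9 kcal/mol; this step is itself among the 118 steps counted.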